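The starting molecule is `C=[CH:8][C@H:4](N)[C:7](=O)[OH:3]`. C4 sits at its centre and carries an amino group, the vinyl carbon C8 and the carboxyl carbon C7. C7 bears a carbonyl oxygen and the hydroxyl oxygen O3. C8 is one end of a terminal double bond whose other end is a methylene group.

What has to happen to reach `N[CH:4]=[C:7]=O` and `C=[CH:8][OH:3]`? The bond C8-O3 forms. The bond C4-C8 breaks, and C7-O3 breaks as well. The bond C4-C7 rises to a double bond. The reacting atoms O3, C7, C4 and C8 close a ring of four atoms at the transition state.

How high would the barrier be, judged from the structures alone? The forecaster reasoned that a ring this small gives poor overlap for the moving oxygen. It thought that neither product gains much stabilisation, so the climb should be steep.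

Which bond would move first? The forecaster argued that the lone pair of the amino group could support positive character growing on C4 as C4-C8 lengthens. The carboxyl group was thought to take up the negative character. C4-C8 was therefore expected to stretch first, and O3 was expected to swing from C7 to C8 only afterwards. The forecaster pictured a path in two stages, carbon-carbon cleavage and then oxygen transfer. Because it thought the products lie high, the transition state was expected to be late.

Two conventions come before the numbers. For the energies, what follows is electronic energy at B3LYP-D3(BJ)/def2-SVP in the gas phase wherever nothing else is named, with each barrier counted from the minimum at the reactant end of the path. For the bonds, by bond order is meant the Wiberg bond order in the IAO basis, by charge the IAO charge.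

Where do the four ring atoms stand near the start of the bond changes? The thing to look at is the gap between O3 and C8, set against the two bonds that are to be given up: 2% into the stretch of the path in which the bonds change, the electronic energy at B3LYP-D3(BJ)/def2-SVP in the gas phase stands at 26.1 kcal/mol above the minimum at the reactant end of the path; C8-O3 is 2.28 Å long (bond order 0.03), C4-C8 is 1.52 Å long (0.97), C7-O3 is 1.43 Å long (0.96).

How high is the top of the path? The calculation finds a barrier of 95.2 kcal/mol in electronic energy above the minimum at the reactant end of the path at B3LYP-D3(BJ)/def2-SVP in the gas phase. A second functional on the same geometry yields a barrier of 96.0 kcal/mol in electronic energy above the minimum at the reactant end of the path at ωB97M-V/def2-TZVP//B3LYP-D3(BJ)/def2-SVP in the gas phase. On the height, the blind forecast of 70.0 kcal/mol for the barrier in electronic energy above the minimum at the reactant end of the path at B3LYP-D3(BJ)/def2-SVP in the gas phase came out 25.2 kcal/mol too low.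

Where on the path does that top lie? In the computed path the transition state lies at 57% of the stretch of the path in which the bonds change. As to its position: the blind forecast that the transition state would be late does not hold: judged by how far the bond changes have come, the transition state is central.

In what sequence do the bonds change? Each bond has a midpoint of its own. For the bond from the carboxyl carbon to oxygen, C7-O3 is half changed at 35% of the stretch of the path in which the bonds change. For the new bond to oxygen, C8-O3 is half changed at 48% of that stretch. For the carbon-carbon bond, C4-C8 is half changed at 70% of that stretch. The blind forecast that C4-C8 would change before C8-O3 along the path does not hold: along the path C4-C8 lags behind C8-O3. The calculation also shows that along the path C4-C8 lags behind C7-O3.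

Does the path fall into separate parts? The blind forecast that the path would run in two stages does not hold: the path runs in one stage.

What is left to look at is the far end of the stretch, where the two fragments are defined by the bond that O3 now has to C8 and by the two gaps around it: 99% into the stretch of the path in which the bonds change, the electronic energy at B3LYP-D3(BJ)/def2-SVP in the gas phase stands at 63.3 kcal/mol above the minimum at the reactant end of the path; C8-O3 is 1.38 Å long (bond order 1.04), C4-C8 is 2.35 Å long (0.07), C7-O3 is 2.50 Å long (0.02).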